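The ring of atoms in which the bonds change holds six atoms at the saddle point of `Cl[C:9]([CH:7]=[CH2:2])=[CH2:4].O=C1C=C(Cl)C(=O)[CH:8]=[CH:1]1>>O=C1C=C(Cl)C(=O)[C@H:8]2[CH2:4][C:9](Cl)=[CH:7][CH2:2][C@@H:1]12`: C1, C2, C7, C9, C4 and C8.

As drawn, from left to right, this step is a Diels-Alder reaction.

What are the two molecules? Molecule `[CH2:2]=[CH:7][C:9](=[CH2:4])Cl` is an open chain of four carbons, drawn with double bonds C2-C7 and C9-C4 joined by the single bond C7-C9. C2 and C4 are methylene ends, C7 bears one hydrogen, and C9 bears a chlorine. Molecule `O=C1[CH:1]=[CH:8]C(=O)C(Cl)=C1` is a chlorinated benzoquinone, a ring of six carbons with two carbonyl groups opposite one another. Its double bond C1-C8 has one hydrogen on each carbon, and each of these carbons is joined to a carbonyl carbon. The chlorine stands on the other ring double bond.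

Which bonds change? C2-C1 forms and C4-C8 forms. C2-C7, C9-C4 and C1-C8 each drop to a single bond, and C7-C9 rises to a double bond.

What is new in the product, `O=C1C(Cl)=CC(=O)[C@@H:1]2[CH2:2][CH:7]=[C:9](Cl)[CH2:4][C@H:8]12`? A second carbon ring, fused to the chlorinated ring along C1-C8. C1 now bears C2, C8 now bears C4, each beside its hydrogen, and both are stereocentres.

The two barriers are taken from the separated molecules; one level serves throughout, B3LYP-D3(BJ)/def2-SVP in the gas phase, for geometries and harmonic frequencies too; in this class two molecules meet at the saddle point.

The energy that vibrations keep at absolute zero, the zero-point energy, differs between starting point and saddle point: that difference is added to the electronic barrier.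

This step has an electronic barrier of 9.6 kcal/mol; with zero-point energy it stands at 11.2 kcal/mol: a correction of +1.6 kcal/mol.

Among 3,922 steps of this class the correction runs from +1.3 kcal/mol to +2.1 kcal/mol in four cases of five, with +1.7 kcal/mol as its median; the step told here lies inside that range.

On a further step of the class add 1.7 kcal/mol to the electronic barrier and keep a margin of 0.4 kcal/mol: that held in at least four of five counted steps.

Here: 11.3 kcal/mol by the sum, 11.2 kcal/mol by the calculation: 0.1 kcal/mol apart, inside the margin. This step's numbers are for its exo transition state, which lies above the endo one.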